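Question: which bonds change in this step, and what barrier does the calculation give for it? The step as drawn is `C/[N:9]=[CH:6]/[CH:8]=[CH:3]\[O:4][C:7](=O)CC#N>>C[N:9](/[CH:6]=[CH:8]\[CH:3]=[O:4])[C:7](=O)CC#N`. As drawn, from left to right, this step is a 1,5-shift of an acyl group from oxygen to nitrogen. In the reactant, N9 carries a methyl group and a double bond to C6, and C7, the acyl carbon, carries a carbonyl oxygen and a methylene group that bears the cyano group. O4 links C7 to C3, C3 carries a double bond to C8, and a single bond joins C8 to C6. C3, C6 and C8 each carry one hydrogen. The reactant is an imine at one end of the chain and an ester at the other. In the product, N9 is an amide nitrogen with three carbon partners: the methyl carbon, C6 and C7. C3 is an aldehyde carbon. N9-C7 forms and O4-C7 breaks, and C7 passes from O4 to N9. C6-C8 rises to a double bond, as does C3-O4, while N9-C6 drops to a single bond, as does C8-C3. A solvent model enters by single points alone, on the geometries optimised in the gas phase; all barriers rest on electronic energies from B3LYP-D3(BJ)/def2-SVP; a barrier is counted from the reactant at its lowest located minimum. From the gas phase to a conductor-like polarizable continuum model of acetonitrile this step's barrier goes from 6.9 kcal/mol to 5.6 kcal/mol; the shift with the change of medium is -1.3 kcal/mol. In the class as counted, 155 steps, the median shift of the barrier is -1.8 kcal/mol; eight of ten lie between -2.9 kcal/mol and -0.5 kcal/mol; this step is one of the counted; it lies within that span. Should a further step of the class come up, take 1.8 kcal/mol off the value in the gas phase, and the result estimates that step's barrier in the conductor-like model of acetonitrile; that estimate has a margin of 1.3 kcal/mol (so far does the span reach from its median); that margin is on the change of medium alone; more than half of the median shift is margin here (1.3 kcal/mol of 1.8 kcal/mol): the direction carries to a further step, the size much less so. For the step at hand, 6.9 kcal/mol less 1.8 kcal/mol gives 5.1 kcal/mol; computed in the conductor-like model of acetonitrile, the barrier is 5.6 kcal/mol, a distance of 0.5 kcal/mol, inside the margin; with nothing taken off the gap would be 1.3 kcal/mol.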